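`C[N-:9][N+:3]#[C:7]C(F)(F)F.C/[CH:2]=[CH:6]/C>>C[N:9]1[N:3]=[C:7](C(F)(F)F)[C@@H:2](C)[C@@H:6]1C`

`C[N-:9][N+:3]#[C:7]C(F)(F)F.C/[CH:6]=[CH:2]/CO>>C[N:9]1[N:3]=[C:7](C(F)(F)F)[C@H:2](CO)[C@H:6]1C`

Each of the two reactions drawn here, read from left to right, is a 1,3-dipolar cycloaddition of a nitrile imine to an alkene.

What stays the same in both reactions is the nitrile imine: a methyl group on N9, which carries the negative charge as drawn; N3, which carries the positive charge and is joined to N9; and C7, triple-bonded to N3 and bearing a trifluoromethyl group. The alkene partner also has a common core in the methyl member and the hydroxymethyl member: a C2-C6 double bond with a methyl group on C6, the two substituents trans as drawn. In both members two bonds form, C7-C2 and N9-C6, and no bond breaks outright. C2-C6 drops to a single bond, and C7-N3 goes from the triple bond drawn in the reactant to a double bond in the product. The one group that is changed sits on C2, an atom that takes on a new bond: a methyl group in the methyl member, a hydroxymethyl group in the hydroxymethyl member. The hydroxyl oxygen of that group stands one carbon away from C2. Each product is a ring of five atoms, N9, N3, C7, C2 and C6, with a double bond between N3 and C7. It keeps the methyl group on N9, the trifluoromethyl group on C7, the methyl group on C6 and the varied group on C2.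

A gap is called only where it is larger than 1.0 kcal/mol; the two barriers have one kind of zero: the separated molecules; each structure is the one optimised at B3LYP-D3(BJ)/def2-SVP, whatever the level of its energy; the numbers compared are electronic energies in the gas phase. At M06-2X/def2-TZVP the barrier is 9.0 kcal/mol for the methyl member and 7.0 kcal/mol for the hydroxymethyl member, a gap of 2.0 kcal/mol with the hydroxymethyl member as the lower. At ωB97M-V/def2-TZVP, the methyl member has a barrier of 7.3 kcal/mol and the hydroxymethyl member one of 5.1 kcal/mol: the hydroxymethyl member has the lower one, by 2.2 kcal/mol. Set against M06-2X/def2-TZVP, ωB97M-V/def2-TZVP moves the methyl member's barrier by -1.7 kcal/mol and the hydroxymethyl member's by -1.9 kcal/mol; taken as the hydroxymethyl member's barrier less the methyl member's, the gap is -2.0 kcal/mol at M06-2X/def2-TZVP and -2.2 kcal/mol at ωB97M-V/def2-TZVP, a move of 0.2 kcal/mol. Over 115 counted pairs, made of 134 reactions of this class, by size, the median move is 1.4 kcal/mol for a barrier and 0.2 kcal/mol for a gap, and eight gaps of ten move by 0.4 kcal/mol or less; the order that is called at M06-2X/def2-TZVP, in 83 pairs, stands at ωB97M-V/def2-TZVP in 81, is turned round in none and is too close to call in 2; this pair is among those counted. As for a further pair of this class, the gap at M06-2X/def2-TZVP stands for the gap at ωB97M-V/def2-TZVP, give or take 0.4 kcal/mol in eight cases of ten; the barriers themselves move at least twice as far: 1.4 kcal/mol in the median against 0.2 kcal/mol; what is counted is how the change of level carries through a pair, not the error of either level. For this pair the gap's move is 0.2 kcal/mol: within the 0.4 kcal/mol of eight in ten; the pair's order holds: the hydroxymethyl member has the lower barrier at M06-2X/def2-TZVP and at ωB97M-V/def2-TZVP.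

How often such an estimate holds was counted on some computed cases of the class; for further cases it may hold less often.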